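What is the barrier of the step `N#CC[C:7]1=[CH:3][CH:8]=[CH:9][CH2:4][S:1]1>>N#CC[C:7](/[CH:3]=[CH:8]\[CH:9]=[CH2:4])=[S:1]`, and in which kind of energy and at which level is that barrier quoted?

As drawn, the reactant is a six-membered ring of S1, C7, C3, C8, C9 and C4. C7 bears the cyanomethyl group and is bonded to S1. C4 is the methylene carbon of the ring, and it joins S1 to C9. As drawn, from left to right, this step is a six-electron ring opening of a 2H-thiopyran, in which the bond from sulfur to the saturated ring carbon breaks, to an open-chain thiocarbonyl compound with a cis middle double bond. Reading the two structures across, S1-C4 breaks. S1-C7 rises to a double bond, C4-C9 rises to a double bond, and C8-C3 rises to a double bond. C9-C8 drops to a single bond, and C3-C7 drops to a single bond.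

The forecaster reasoned that the open thiocarbonyl form should lie above the ring, because carbon-sulfur double bonds would be weak. It reasoned that conjugation along the open chain would moderate that loss. The forecaster assumed that the cyanomethyl group would matter only mildly for the barrier. The forecaster concluded that the forward barrier should equal the return barrier from the open form plus the reaction energy.

To fix the convention, the level is ωB97M-V/def2-TZVP//B3LYP-D3(BJ)/def2-SVP in the gas phase, the energies are given in electronic energy and a barrier is counted from the reactant at its lowest located minimum, unless something else is named. The calculation gives a barrier that comes to 33.9 kcal/mol in electronic energy above the reactant at its lowest located minimum at ωB97M-V/def2-TZVP//B3LYP-D3(BJ)/def2-SVP in the gas phase. On the height of the step, the blind forecast of 32.0 kcal/mol for the barrier in electronic energy above the reactant at its lowest located minimum at ωB97M-V/def2-TZVP//B3LYP-D3(BJ)/def2-SVP in the gas phase was 1.9 kcal/mol too low, which counts as a hit.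

That number is one of several for the same saddle point. Zero-point energy comes in at the next stage, with a barrier that comes to 32.5 kcal/mol in electronic energy with zero-point energy above the reactant at its lowest located minimum at ωB97M-V/def2-TZVP//B3LYP-D3(BJ)/def2-SVP in the gas phase. Enthalpy then brings a barrier that comes to 32.5 kcal/mol in enthalpy above the reactant at its lowest located minimum at ωB97M-V/def2-TZVP//B3LYP-D3(BJ)/def2-SVP in the gas phase. Free energy in the harmonic treatment brings a barrier that comes to 32.0 kcal/mol in free energy (harmonic, 1 atm) above the reactant at its lowest located minimum at ωB97M-V/def2-TZVP//B3LYP-D3(BJ)/def2-SVP in the gas phase. The other standard state gives a barrier that comes to 32.0 kcal/mol in free energy (harmonic, 1 M) above the reactant at its lowest located minimum at ωB97M-V/def2-TZVP//B3LYP-D3(BJ)/def2-SVP in the gas phase.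

The treatment of low modes after Grimme gives each vibration an entropy between that of a harmonic oscillator and that of a free rotor, closer to the rotor the softer the vibration, while zero-point energy and enthalpy stay harmonic. That treatment yields a barrier that comes to 32.3 kcal/mol in free energy (low modes after Grimme, 1 atm) above the reactant at its lowest located minimum at ωB97M-V/def2-TZVP//B3LYP-D3(BJ)/def2-SVP in the gas phase. With the other standard state it yields a barrier that comes to 32.3 kcal/mol in free energy (low modes after Grimme, 1 M) above the reactant at its lowest located minimum at ωB97M-V/def2-TZVP//B3LYP-D3(BJ)/def2-SVP in the gas phase.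

The level of theory is the next thing to vary. Level after level on the same structures (the saddle point and the minima on both sides, from B3LYP-D3(BJ)/def2-SVP), the barrier in electronic energy above the reactant at its lowest located minimum in the gas phase reads 26.0 kcal/mol at B3LYP-D3(BJ)/def2-SVP, 30.5 kcal/mol at PBE0-D3(BJ)/def2-SVP, 31.7 kcal/mol at PBE0-D3(BJ)/def2-TZVP, 33.1 kcal/mol at ωB97X-D/def2-TZVP and 33.9 kcal/mol at ωB97M-V/def2-TZVP. Starting from the level of the geometries, in electronic energy in the gas phase, the change from B3LYP-D3(BJ)/def2-SVP to PBE0-D3(BJ)/def2-SVP//B3LYP-D3(BJ)/def2-SVP raises the barrier, counted from the reactant at its lowest located minimum, by 4.5 kcal/mol. In the same comparison, in electronic energy in the gas phase, the change from B3LYP-D3(BJ)/def2-SVP to PBE0-D3(BJ)/def2-TZVP//B3LYP-D3(BJ)/def2-SVP raises the barrier, counted from the reactant at its lowest located minimum, by 5.7 kcal/mol. Likewise, in electronic energy in the gas phase, the change from B3LYP-D3(BJ)/def2-SVP to ωB97X-D/def2-TZVP//B3LYP-D3(BJ)/def2-SVP raises the barrier, counted from the reactant at its lowest located minimum, by 7.1 kcal/mol.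

What remains is where the step leads. The path has a 27.5 kcal/mol reaction energy in electronic energy between the minima at the two ends of the path at ωB97M-V/def2-TZVP//B3LYP-D3(BJ)/def2-SVP in the gas phase. The same path shows a 21.3 kcal/mol reaction energy in electronic energy between the minima at the two ends of the path at B3LYP-D3(BJ)/def2-SVP in the gas phase. The calculation also holds a 22.8 kcal/mol reaction energy in electronic energy between the reactant and the product, each at its lowest located minimum at ωB97M-V/def2-TZVP//B3LYP-D3(BJ)/def2-SVP in the gas phase. The blind forecast of 18.0 kcal/mol for the reaction energy in electronic energy between the reactant and the product, each at its lowest located minimum at ωB97M-V/def2-TZVP//B3LYP-D3(BJ)/def2-SVP in the gas phase was 4.8 kcal/mol too low.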